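What bonds change in the step `COC(=O)[N-:5][N+:1](C)=[CH2:9].COC[C:7]#[CH:3]>>COC[C:7]1=[CH:3][CH2:9][N:1](C)[N:5]1C(=O)OC`, what is its computed barrier, and what margin belongs on a further step of its class? As drawn, from left to right, this step is a 1,3-dipolar cycloaddition of an azomethine imine to an alkyne.

Two bonds form, C9-C3 and N5-C7, and no bond breaks. C9-N1, a double bond in the azomethine imine, drops to a single bond. C3-C7, a triple bond in the alkyne, is a double bond in the product. In the azomethine imine, C9 is a methylene carbon. N1 carries a methyl group and the formal positive charge, and it is bonded to N5, which carries the formal negative charge and a methoxycarbonyl group. The alkyne is terminal: C3 carries one hydrogen, and C7 carries a methoxymethyl group. The new bonds join the methylene carbon to the hydrogen-bearing alkyne carbon and the acylated nitrogen to the substituted alkyne carbon. The product carries no formal charges, and C7, C3, C9, N1 and N5 make up its five-membered ring.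

As its zero a barrier has the separated molecules; the barriers told here are electronic energies, all at B3LYP-D3(BJ)/def2-SVP; nothing was optimised in a solvent model: the gas-phase geometries are kept, and the energy in such a model is computed on them as they are. In a conductor-like polarizable continuum model of acetonitrile this step's barrier is 3.7 kcal/mol; in the SMD (solvation model based on density) continuum model of acetonitrile it is 2.7 kcal/mol; the shift with the change of model is -1.0 kcal/mol. Across the 207 steps counted in this class, a median shift of -0.7 kcal/mol is found, and a span of -1.3 kcal/mol to -0.3 kcal/mol for eight of ten; this step is one of the counted; it lies within that span. With a further step of the class in view, the barrier in the SMD model of acetonitrile is estimated as the one in the conductor-like model of acetonitrile less 0.7 kcal/mol, in most cases within 0.6 kcal/mol, the span's greatest distance from the median; such a margin leaves each model's own error aside; at 0.6 kcal/mol the margin is over half of the median's 0.7 kcal/mol: the rule says which way the barrier shifts rather than how far. Carried out on this step, the rule gives 3.7 kcal/mol less 0.7 kcal/mol, that is 3.0 kcal/mol, beside 2.7 kcal/mol computed in the SMD model of acetonitrile, so that 0.3 kcal/mol lies between the two, inside the margin; the barrier in the conductor-like model of acetonitrile, left as it is, lies 1.0 kcal/mol from the value computed in the SMD model of acetonitrile.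

How often such an estimate holds was counted on some computed cases of the class; for further cases it may hold less often.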